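Notes on one step: `CC#N` plus `[H]/N=C(/N)N(C)N` gives `[H]/N=C(N)/N=C(/C)N(C)N`. With labels the reaction is `C[C:7]#[N:2].[H]/N=[C:8](/N)[N:6](C)N>>[H]/N=[C:8](N)/[N:2]=[C:7](/C)[N:6](C)N`.

What sits where, from the drawings. C7 is the nitrile carbon; it bears a methyl group and is triply bonded to N2, which has nothing else on it. N6 bears a methyl group and an amino group and is singly bonded to C8. C8 also bears an amino group and an imine nitrogen that holds one hydrogen. Neither reactant has a formal charge, and the product is one neutral molecule.

Bookkeeping. N6-C7 forms. C8-N2 forms. N6-C8 breaks. C7-N2 drops to a double bond. In the product the two nitrile atoms stand between N6 and C8. The four reacting atoms N6, C7, N2 and C8 make a ring of four atoms at the transition state.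

Now what one would guess from the drawings alone. The forecaster reasoned that the lone pair on N6 attacks C7, and that N2 then reaches back toward C8. The forecaster pictured C8-N2 as fairly short at the transition state, while it thought N6-C8 had only begun to stretch, since it assumed that bond breaking comes after bond making. C8-N2 was therefore expected to be further along than N6-C8. On the energy, the forecaster argued that a four-membered ring gives poor overlap and bends both partners. It reasoned that N6-C8 is a strong, partly conjugated bond, and that no solvent helps it go. The forecaster thought the amino group on C8 would ease the approach of N2, but that it would also strengthen the bond to be broken. A costly step was expected, with some relief because the forecaster judged the exchange to be a single event on a polar nitrile.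

The geometry at the saddle point comes next. The calculation gives lengths of 1.55 Å for N6-C7 and 2.07 Å for C8-N2 and 1.75 Å for N6-C8 at the transition state. On the new bond to the guanidine carbon: the forecast of 1.85 Å for C8-N2 came out 0.22 Å too short. On the bond that breaks: the forecast of 1.65 Å for N6-C8 came out 0.10 Å too short, which counts as a hit.

Lengths alone do not tell how much of each bond is there, so bond orders are needed. A note on definitions: bond orders are Wiberg bond orders in the IAO basis and charges are IAO charges, at B3LYP-D3(BJ)/def2-SVP on the data set's geometries. The calculation gives a bond order of 0.78 for N6-C7 at the transition state and a bond order of 0.33 for C8-N2. For the breaking bond it gives a bond order of 0.59 for N6-C8, and for the former triple bond a bond order of 2.09 for C7-N2. As shares of the change: N6-C7 stands at 71% of its change in bond order, and C8-N2 stands at 30% of its change in bond order. For the bond that breaks, N6-C8 stands at 47% of its change in bond order. On the two forming bonds: N6-C7 is further along than C8-N2 at the transition state. On C8-N2 against N6-C8: the blind forecast that C8-N2 would be further along than N6-C8 at the transition state is one that the numbers lean against: they put N6-C8 ahead, though not by enough on every measure for a firm call. For the whole picture, on average the three forming and breaking bonds stand at 49% of their change in bond order at the transition state, and the saddle point is central.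

Where does the charge sit in the ring? The calculation puts -0.46 e on N2 at the transition state and 0.36 e on C8. The other two ring atoms carry 0.16 e on C7 and 0.01 e on N6.

Now the energies. Convention for these notes: unless something else is named, an energy here is an electronic energy at B3LYP-D3/TZVP in the gas phase, and a barrier is counted from the separate reactants, each as the data set optimised it on its own. The energies are the RGD1 data set's own, at B3LYP-D3/TZVP; the set assigned the saddle point to this reaction with a trained classifier and reports no path followed from it at a DFT level; bond orders and charges are ours, at B3LYP-D3(BJ)/def2-SVP on the data set's geometries. How high is the climb? The calculation gives a 56.9 kcal/mol barrier in electronic energy at B3LYP-D3/TZVP in the gas phase (above the separate reactants, each as the data set optimised it on its own). On that height: the blind forecast of 38.0 kcal/mol for the barrier in electronic energy at B3LYP-D3/TZVP in the gas phase (above the separate reactants, each as the data set optimised it on its own) came out 18.9 kcal/mol too low. For the two sides against each other, the calculation gives a -9.5 kcal/mol reaction energy in electronic energy at B3LYP-D3/TZVP in the gas phase (between the molecules of the two sides, each as the data set optimised it on its own). For the way back it gives a reverse barrier of 66.4 kcal/mol in electronic energy at B3LYP-D3/TZVP in the gas phase (above the product as the data set optimised it on its own).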